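`CO[C:4](=[S:7])[O:9][c:3]1ccccc1>>CO[C:4]([S:7][c:3]1ccccc1)=[O:9]`

`CO[C:4](=[S:7])[O:9][c:3]1ccc(Oc2ccccc2)cc1>>CO[C:4]([S:7][c:3]1ccc(Oc2ccccc2)cc1)=[O:9]`

The two reactions shown share their class: either one, taken from left to right as drawn, is a 1,3 shift of an aryl group from oxygen to sulfur in O-aryl thiono compounds.

One group separates the two structures: the ring carbon para to C3 carries a hydrogen in the hydrogen member and a phenoxy group in the phenoxy member. Each reaction has one neutral molecule on the left-hand side and one on the right-hand side, and those two molecules are isomers of each other.

Left-hand side, in both members: C4 is double-bonded to S7 and single-bonded to a methoxy oxygen and to O9, and O9 links C4 to the aryl carbon C3. Right-hand side, in both members: C4 is double-bonded to O9, and S7 is the link between C4 and C3.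

The bond changes are the same for both reactions. The C3-S7 bond forms and the C3-O9 bond breaks. O9-C4 rises to a double bond and C4-S7 drops to a single bond.

Now the position of the changed group. On the left-hand side of the phenoxy member, the oxygen of the group is attached to the ring carbon para to C3, three ring bonds from it. That places the group on no atom whose bonds change and next to none. On the right-hand side, it stands para to C3 again, with C3 bound to S7. The second ring of the group lies beyond its oxygen on both sides.

Structures are not part of the comparison: reactants and products are those optimised at B3LYP-D3(BJ)/def2-SVP for both levels; for both members the reaction energy is taken between the reactant and the product, each at its lowest located minimum, right-hand side less left-hand side; what is compared throughout is the electronic reaction energy in the gas phase; lower means more negative or less positive, and a lower member is named only where the two differ by more than 1.0 kcal/mol.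

At M06-2X/def2-TZVP the hydrogen member shows a reaction energy of -13.3 kcal/mol, the phenoxy member one of -14.2 kcal/mol: too close to call, the difference being 0.9 kcal/mol.

For the reaction energy at ωB97M-V/def2-TZVP the calculation returns -14.6 kcal/mol for the hydrogen member and -15.7 kcal/mol for the phenoxy member: the phenoxy member is lower in reaction energy by 1.1 kcal/mol.

Run the phenoxy member's reaction forwards and the hydrogen member's backwards, on paper: the energy of that exchange is the phenoxy member's reaction energy less the hydrogen member's.

The hydrogen member's reaction energy shifts by -1.3 kcal/mol between M06-2X/def2-TZVP and ωB97M-V/def2-TZVP; the phenoxy member's shifts by -1.5 kcal/mol; the difference was -0.9 kcal/mol and becomes -1.1 kcal/mol: a change of 0.2 kcal/mol.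

The count for this class covers 160 pairs built from 145 reactions: by size, reaction energies shift by 1.3 kcal/mol in the median and differences change by 0.1 kcal/mol; eight in ten differences change by no more than 0.2 kcal/mol; 52 pairs can be ranked at M06-2X/def2-TZVP, and at ωB97M-V/def2-TZVP the ranking is unchanged in 50, reversed in none and lost, as too close, in 2; the pairs counted for the class include this pair.

For one more pair from the class, the difference at M06-2X/def2-TZVP is kept as the estimate at ωB97M-V/def2-TZVP, with 0.2 kcal/mol either way covering eight cases out of ten; the ranking is kept in 50 of 52 ranked pairs; single reaction energies are shifted at least twice as much, 1.3 kcal/mol against 0.1 kcal/mol in the median; whether either level is right in itself, these counts do not say.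

For this pair the rule is off by 0.2 kcal/mol, a miss within the 0.2 kcal/mol that covers eight pairs in ten; and a ranking is possible at ωB97M-V/def2-TZVP (the phenoxy member lower) but not at M06-2X/def2-TZVP.

How often such an estimate holds was counted on some computed cases of the class; for further cases it may hold less often.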